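The question is how high the barrier of `CS/[CH:3]=[CH:2]/[CH:4]=[CH2:1].COCC[CH:5]=[O:6]>>COCC[C@@H:5]1[CH2:1][CH:4]=[CH:2][C@H:3](SC)[O:6]1` stands and what its transition state looks like.

The forecaster reasoned that the methylthio group on C3 would feed a lone pair into the diene and raise its highest occupied orbital. The step drawn here, read from left to right, is a hetero-Diels-Alder reaction of a diene with a heterodienophile. Partner A is `[CH2:1]=[CH:4]/[CH:2]=[CH:3]/SC`, which bears C1, C2, C3 and C4, and partner B is `COCC[CH:5]=[O:6]`, which bears C5 and O6. From the drawing, C1-C5 and C3-O6 are the two new bonds, and they close a ring of six atoms that contains O6. C4-C2 rises to a double bond, while C1-C4, C2-C3 and C5-O6 each drop to a single bond.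

The forecaster expected the largest coefficient of the highest occupied orbital of the diene on C1 and the largest coefficient of the empty orbital of the aldehyde on C5. It reasoned that the best donor-acceptor match would lie in the pair C1 and C5, so this bond should form first and most. The forecaster concluded that C3-O6 would lag behind and would stay much longer than C1-C5 at the transition state. The forecaster thought that an aldehyde carbonyl without activation would be a poor two-atom partner and slow to add. It argued that the sulfur donor should lower the barrier only in part. The forecaster reasoned that the carbon-oxygen bond would be little developed and that the diene would be only partly distorted. It concluded that the transition state should be early.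

Now to the calculation, beginning with the frontier levels. On the sulfur-bearing side the calculation places the HOMO of partner A at -5.6 eV at B3LYP-D3(BJ)/def2-SVP and the LUMO of partner A at -1.0 eV at B3LYP-D3(BJ)/def2-SVP. On the aldehyde side stand the HOMO of partner B at -6.9 eV at B3LYP-D3(BJ)/def2-SVP and the LUMO of partner B at -0.8 eV at B3LYP-D3(BJ)/def2-SVP. Between the two molecules, the gap from the HOMO of partner A to the LUMO of partner B at B3LYP-D3(BJ)/def2-SVP, 4.8 eV, is smaller than the gap from the HOMO of partner B to the LUMO of partner A at B3LYP-D3(BJ)/def2-SVP, 5.9 eV.

The energy of the step comes next. What follows is electronic energy at ωB97M-V/def2-TZVP on geometries from B3LYP-D3(BJ)/def2-SVP in the gas phase, with each barrier counted from the separated molecules, wherever nothing else is named. The climb to the saddle point comes out as a barrier of 22.4 kcal/mol at ωB97M-V/def2-TZVP//B3LYP-D3(BJ)/def2-SVP in the gas phase, in electronic energy, above the separated molecules. The blind forecast of 24.0 kcal/mol for the barrier in electronic energy above the separated molecules at ωB97M-V/def2-TZVP//B3LYP-D3(BJ)/def2-SVP in the gas phase proved 1.6 kcal/mol too high, which counts as a hit. Beyond the saddle point, the step ends with a -25.8 kcal/mol reaction energy at ωB97M-V/def2-TZVP//B3LYP-D3(BJ)/def2-SVP in the gas phase, in electronic energy, between the separate, relaxed molecules of the two sides.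

Now the geometry. At the saddle point the reacting atoms form a ring of six atoms, on the endo path. The optimised structure has C1-C5 measuring 1.92 Å at the transition state. The forecast of 2.05 Å for C1-C5 proved 0.13 Å too long, which counts as a hit. For the carbon-oxygen bond, the same structure has C3-O6 measuring 2.23 Å. The forecast of 2.55 Å for C3-O6 proved 0.32 Å too long. The product carries C1-C5 measuring 1.53 Å at the product end of the path and C3-O6 measuring 1.40 Å.

The bonding remains. By bond order is meant the Wiberg bond order in the IAO basis, by charge the IAO charge, at B3LYP-D3(BJ)/def2-SVP. How far have the bonds come at the saddle point? The two forming bonds show a C1-C5 bond order of 0.54 at the transition state and a C3-O6 bond order of 0.24. In the four-carbon chain stand a C4-C2 bond order of 1.44, a C1-C4 bond order of 1.35 and a C2-C3 bond order of 1.43. The carbonyl bond shows a C5-O6 bond order of 1.40. Along the path the bonds change in one stage. C1-C5 has made 54% of its change in bond order at the transition state, and C3-O6 has made 24% of its change in bond order. On average the two forming bonds stand at 39% of their change in bond order. The blind forecast that the transition state would be early holds: the saddle point is early.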